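Let us start with what stands on the board: `CC(C)O[C-:2]([C:3](C)=[CH2:4])[N+:8](C)=[CH2:5]>>CC(C)O[C:2]1=[C:3](C)[CH2:4][CH2:5][N:8]1C`. C2 carries the isopropoxy group through its oxygen, and it bears the formal negative charge. It is bonded to C3 and to N8. C3 carries a methyl group and a double bond to the methylene end C4. N8 carries a methyl group, the formal positive charge and a double bond to the methylene end C5. Reading across to the right-hand side, C5-C4 forms, C2-C3 rises to a double bond, and C3-C4 and N8-C5 each drop to a single bond. The product holds a five-membered ring.

As drawn, from left to right, this step is a 1,5-electrocyclisation of a C-vinyl azomethine ylide.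

There is one saddle point on this path, so what do we quote as its barrier? How far apart do the kinds of energy stand, and how far apart do the levels stand?

We need a convention before the first number: energies are given in electronic energy at ωB97M-V/def2-TZVP//B3LYP-D3(BJ)/def2-SVP in the gas phase and a barrier is counted from the reactant at its lowest located minimum, unless something else is named. The step has a barrier of 5.8 kcal/mol at ωB97M-V/def2-TZVP//B3LYP-D3(BJ)/def2-SVP in the gas phase, in electronic energy, above the reactant at its lowest located minimum.

Now we walk through the kinds of energy, one at a time. The first stop is a barrier of 5.4 kcal/mol at ωB97M-V/def2-TZVP//B3LYP-D3(BJ)/def2-SVP in the gas phase, in electronic energy with zero-point energy, above the reactant at its lowest located minimum. Next comes a barrier of 5.1 kcal/mol at ωB97M-V/def2-TZVP//B3LYP-D3(BJ)/def2-SVP in the gas phase, in enthalpy, above the reactant at its lowest located minimum. Then we reach a barrier of 5.5 kcal/mol at ωB97M-V/def2-TZVP//B3LYP-D3(BJ)/def2-SVP in the gas phase, in free energy (harmonic, 1 atm), above the reactant at its lowest located minimum.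

The treatment of low modes after Grimme gives each vibration an entropy between that of a harmonic oscillator and that of a free rotor, the softer the vibration the closer to the rotor, while zero-point energy and enthalpy stay harmonic. With that treatment we arrive at a barrier of 5.5 kcal/mol at ωB97M-V/def2-TZVP//B3LYP-D3(BJ)/def2-SVP in the gas phase, in free energy (low modes after Grimme, 1 atm), above the reactant at its lowest located minimum.

The last switch on this line is the standard state. Here the harmonic modes give a barrier of 5.5 kcal/mol at ωB97M-V/def2-TZVP//B3LYP-D3(BJ)/def2-SVP in the gas phase, in free energy (harmonic, 1 M), above the reactant at its lowest located minimum, and the treatment of the low modes gives a barrier of 5.5 kcal/mol at ωB97M-V/def2-TZVP//B3LYP-D3(BJ)/def2-SVP in the gas phase, in free energy (low modes after Grimme, 1 M), above the reactant at its lowest located minimum.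

Now we hold the geometries still and change the level. With the saddle point and the minima on both sides kept as optimised at B3LYP-D3(BJ)/def2-SVP, the barrier in electronic energy above the reactant at its lowest located minimum in the gas phase comes to 6.6 kcal/mol at B3LYP-D3(BJ)/def2-SVP, 7.5 kcal/mol at B3LYP-D3(BJ)/def2-TZVP, 7.4 kcal/mol at M06-2X/6-311+G(d,p), 6.5 kcal/mol at PBE0-D3(BJ)/def2-TZVP and 5.8 kcal/mol at ωB97M-V/def2-TZVP.

Each of these can also be set against the level of the geometry itself. First, from B3LYP-D3(BJ)/def2-SVP to B3LYP-D3(BJ)/def2-TZVP//B3LYP-D3(BJ)/def2-SVP the barrier, counted from the reactant at its lowest located minimum, moves by 0.9 kcal/mol: the two values count as about the same; both barriers are in electronic energy in the gas phase. Second, from B3LYP-D3(BJ)/def2-SVP to M06-2X/6-311+G(d,p)//B3LYP-D3(BJ)/def2-SVP the barrier, counted from the reactant at its lowest located minimum, moves by 0.8 kcal/mol: the two values count as about the same; both barriers are in electronic energy in the gas phase. Third, from B3LYP-D3(BJ)/def2-SVP to PBE0-D3(BJ)/def2-TZVP//B3LYP-D3(BJ)/def2-SVP the barrier, counted from the reactant at its lowest located minimum, moves by 0.1 kcal/mol: the two values count as about the same; both barriers are in electronic energy in the gas phase.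

Where does the step lead? The step has a -53.6 kcal/mol reaction energy at ωB97M-V/def2-TZVP//B3LYP-D3(BJ)/def2-SVP in the gas phase, in electronic energy, between the minima at the two ends of the path. It also has a -46.6 kcal/mol reaction energy at B3LYP-D3(BJ)/def2-SVP in the gas phase, in electronic energy, between the minima at the two ends of the path.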